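Which bonds have to be made and which broken in `FC(F)[C@@H:8]1[CH:3]=[CH:6][CH2:7][CH:4]=[CH:9]1>>FC(F)[c:8]1[cH:3][cH:6][cH:7][cH:4][cH:9]1.[H][H]`?

As drawn, from left to right, this step is a loss of dihydrogen from a cyclohexa-1,4-diene to an arene.

One bond forms, H8-H7, between two hydrogen atoms that start on different carbons. Two bonds break: H8-C8 and C7-H7.

What is the starting molecule? `FC(F)[CH:8]1[CH:3]=[CH:6][CH2:7][CH:4]=[CH:9]1` is a six-membered carbon ring with two double bonds, C3-C6 and C4-C9. The remaining ring atoms, C8 and C7, stand between these double bonds: C8 is joined to C3 and C9, and C7 is joined to C6 and C4.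

What sits at the ring carbons? C8 carries H8 and a difluoromethyl group, whose carbon bears two fluorine atoms and one hydrogen. C7 carries H7 and one further hydrogen, and it has no other substituent. C3, C6, C4 and C9 each carry one hydrogen.

What happens to the bonds of the ring? C8-C3, C8-C9, C6-C7 and C7-C4 are drawn as single bonds in the reactant, and each gains double-bond character. C3-C6 and C4-C9 are the drawn double bonds, and their bond order goes down.

What comes out of the step? The organic product is `FC(F)[c:8]1[cH:3][cH:6][cH:7][cH:4][cH:9]1`, with a new benzene ring in which C8 bears the difluoromethyl group as its one substituent and C7 bears a single hydrogen. Beside it stands `[H][H]`, the dihydrogen molecule made of H8 and H7.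

Geometries from B3LYP-D3(BJ)/def2-SVP; on them electronic energies in the gas phase, barriers from the reactant at its lowest located minimum.

At M06-2X/def2-TZVP this step's barrier is 52.3 kcal/mol, at ωB97M-V/def2-TZVP 51.6 kcal/mol: a move by -0.7 kcal/mol. For that change the class's median is -0.7 kcal/mol over 73 steps computed alike; eight of ten lie between -0.9 kcal/mol and -0.4 kcal/mol; this step lies inside that span. A next step of this class computed alike: its barrier at M06-2X/def2-TZVP plus the class's median, give or take 0.3 kcal/mol, is what to expect at ωB97M-V/def2-TZVP: it held in eight of ten or more of these steps. On this step itself 52.3 kcal/mol with the median added gives 51.6 kcal/mol, 0.0 kcal/mol from the 51.6 kcal/mol at ωB97M-V/def2-TZVP: within that allowance.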